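`O=[c:9]1[o:7][c:8](-c2cccc(-c3ccc(Cl)cc3)c2)[n:4][s:1]1`

Start at the heterocycle and go round it atom by atom. S1 carries no substituent: its two ring bonds run to N4 and to the carbonyl carbon C9. C9 bears the exocyclic oxygen, and its other ring neighbour is O7. O7 is bonded to C8, and C8 carries the only substituent of the ring, a phenyl ring with a para-chlorophenyl group at its meta position. N4 is bonded to C8 and to S1 and has no substituent either. You are looking, then, at a five-membered ring of one sulfur, one nitrogen, one oxygen and two carbons.

Here is the step as drawn: `O=[c:9]1[o:7][c:8](-c2cccc(-c3ccc(Cl)cc3)c2)[n:4][s:1]1>>O=[C:9]=[O:7].Clc1ccc(-c2cccc([C:8]#[N+:4][S-:1])c2)cc1`.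

What comes off? C9 leaves with its two oxygens, the exocyclic one and O7, as carbon dioxide. What stays behind is a nitrile sulfide: the aryl group on C8, then N4, then S1 at the end of the chain, with a formal positive charge on N4 and a formal negative charge on S1.

Which bonds have to go? Count them: two bonds break, C8-O7 and S1-C9. Does any new bond form between atoms that were apart? No, and the bond between nitrogen and sulfur stays in place. What happens to the bonds that remain? C9-O7 rises to a double bond, and carbon dioxide is complete. C8-N4 gains triple-bond character: the ring has it as a double bond, the nitrile sulfide as a triple bond. S1 ends with a single neighbour, N4. The aryl group stays on C8 through the whole step, and none of its bonds is among those that change.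

How high is the saddle point between these two ends?

Each number in a solvent rests on single points at the gas-phase geometries, in electronic energy at B3LYP-D3(BJ)/def2-SVP, and is set against the gas phase; the barrier is counted from the minimum at the reactant end of the path; up to 0.5 kcal/mol counts as about the same.

For the loss of carbon dioxide from this ring, the calculation finds a barrier of 33.8 kcal/mol in the gas phase.

In the conductor-like model acetonitrile lowers the barrier by 1.3 kcal/mol and toluene lowers it by 0.6 kcal/mol.

In SMD acetonitrile lowers the barrier by 1.6 kcal/mol and toluene lowers it by 1.0 kcal/mol.

Which of the two continuum models is used, the conductor-like one or SMD, moves the barrier by no more than 0.5 kcal/mol for either solvent.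

The charges are IAO charges.

The labelled atoms are the ring atoms as drawn, S1, N4, C8, O7 and C9, and the bonds that change at them are C8-O7 and S1-C9, which break, C8-N4, which gains triple-bond character, and C9-O7, which rises to a double bond.

Signs aside, the labelled atoms bear 0.20 e less charge at the transition state than at the reactant end of the path.

Take 100 steps computed alike whose labelled atoms bear over 0.10 e less charge, signs aside, at the transition state: acetonitrile in the conductor-like model lowers the barrier in 31 of them, leaves it about the same in 36 and raises it in 33; this step is among the 31 with the lower barrier; in SMD acetonitrile lowers this step's barrier. With the geometries unchanged, a better level, ωB97M-V/def2-TZVP, gives this step a gas-phase barrier of 41.3 kcal/mol.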